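`CO[C@:1]12[CH:4]=[CH:9][C@H:7]([C:3](=O)[O:10]1)[CH:11]=[C:5]2C`

C1 carries a methoxy group and is bonded to the ring oxygen O10. Its neighbour C5 carries a methyl group. At the other bridgehead, C7 holds one hydrogen and the carbonyl carbon C3, and C3 is bonded to O10. The step as drawn is `CO[C@:1]12[CH:4]=[CH:9][C@H:7]([C:3](=O)[O:10]1)[CH:11]=[C:5]2C>>CO[c:1]1[cH:4][cH:9][cH:7][cH:11][c:5]1C.O=[C:3]=[O:10]`.

As drawn, from left to right, this step is a retro-Diels-Alder loss of carbon dioxide from the bicyclic adduct of a 2-pyrone and an alkyne.

What changes in the bonds? C7-C3 and C1-O10 break. Carbon dioxide leaves with C3 and O10, and the carbon ring of C1, C4, C9, C7, C11 and C5 ends as a benzene ring.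

How easy should this be? The forecaster judged that unmasking an arene should take heating. The forecaster reasoned that the oxygen lone pair of the methoxy group should help C1-O10 to stretch. It argued that this help and the doubly unsaturated ring should keep the barrier on the lower side.

And the energy of the whole step? The forecaster reasoned that the new benzene ring and the very stable carbon dioxide should pull the same way. The reaction energy was expected to be strongly negative.

How high is the climb, then? The setting, unless another is named: electronic energy, ωB97M-V/def2-TZVP//B3LYP-D3(BJ)/def2-SVP, the gas phase, with a barrier measured from the reactant at its lowest located minimum. The calculation gives an 11.5 kcal/mol barrier above the reactant at its lowest located minimum, in electronic energy at ωB97M-V/def2-TZVP//B3LYP-D3(BJ)/def2-SVP in the gas phase. The blind forecast of 24.0 kcal/mol for the barrier in electronic energy above the reactant at its lowest located minimum at ωB97M-V/def2-TZVP//B3LYP-D3(BJ)/def2-SVP in the gas phase was 12.5 kcal/mol too high.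

Does that figure stay put when the kind of energy changes? Zero-point energy is the vibrational energy that a molecule keeps even at absolute zero. Including it, the step shows a 10.6 kcal/mol barrier above the reactant at its lowest located minimum, in electronic energy with zero-point energy at ωB97M-V/def2-TZVP//B3LYP-D3(BJ)/def2-SVP in the gas phase. Passing on to enthalpy, the saddle point stands at a 10.5 kcal/mol barrier above the reactant at its lowest located minimum, in enthalpy at ωB97M-V/def2-TZVP//B3LYP-D3(BJ)/def2-SVP in the gas phase. Free energy yields a 10.9 kcal/mol barrier above the reactant at its lowest located minimum, in free energy (harmonic, 1 atm) at ωB97M-V/def2-TZVP//B3LYP-D3(BJ)/def2-SVP in the gas phase. The treatment of the low modes leads to a 10.6 kcal/mol barrier above the reactant at its lowest located minimum, in free energy (low modes after Grimme, 1 atm) at ωB97M-V/def2-TZVP//B3LYP-D3(BJ)/def2-SVP in the gas phase. The other standard state goes with a 10.9 kcal/mol barrier above the reactant at its lowest located minimum, in free energy (harmonic, 1 M) at ωB97M-V/def2-TZVP//B3LYP-D3(BJ)/def2-SVP in the gas phase. Applied to the low-mode treatment, it brings a 10.6 kcal/mol barrier above the reactant at its lowest located minimum, in free energy (low modes after Grimme, 1 M) at ωB97M-V/def2-TZVP//B3LYP-D3(BJ)/def2-SVP in the gas phase. At B3LYP-D3(BJ)/def2-SVP in the gas phase, free energy (low modes after Grimme, 1 M) in place of electronic energy moves the barrier, counted from the reactant at its lowest located minimum, by 0.9 kcal/mol: the two values count as about the same.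

Where does the step lead? The path closes with a reaction energy of -44.0 kcal/mol between the minima at the two ends of the path, in electronic energy at ωB97M-V/def2-TZVP//B3LYP-D3(BJ)/def2-SVP in the gas phase. The geometry level has a reaction energy of -50.5 kcal/mol between the minima at the two ends of the path, in electronic energy at B3LYP-D3(BJ)/def2-SVP in the gas phase. The step ends with a reaction energy of -40.3 kcal/mol between the separate, relaxed molecules of the two sides, in electronic energy at ωB97M-V/def2-TZVP//B3LYP-D3(BJ)/def2-SVP in the gas phase. The blind forecast of -52.0 kcal/mol for the reaction energy in electronic energy between the separate, relaxed molecules of the two sides at ωB97M-V/def2-TZVP//B3LYP-D3(BJ)/def2-SVP in the gas phase was 11.7 kcal/mol too low.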